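`CC([NH:4][CH:9]=[O:10])[C:6](N)([OH:3])[CH3:8]`

You start from one molecule with two reacting ends, a formyl group on the nitrogen N4 and a carbon C6 that carries a hydroxyl group, an amino group and a methyl group: `CC([NH:4][CH:9]=[O:10])[C:6](N)([OH:3])[CH3:8]>>CC([NH:4][CH:9]([OH:10])[CH3:8])[C:6](N)=[O:3]`. The class of this step gathers steps that start from one molecule, drawn from two public data sets and recomputed at one level, in each of which, as here, a carbon-carbon bond forms, a hydrogen-oxygen bond forms, a carbon-carbon bond breaks, a hydrogen-oxygen bond breaks, a carbon-oxygen single bond becomes a double bond and a carbon-oxygen double bond becomes a single bond. The class takes in which changing bonds share an atom and leaves out all else in a structure; in size the members go up to 10 non-hydrogen atoms.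

What does C6 hold in the reactant? It holds four groups: the hydroxyl oxygen O3 with its hydrogen H3, the methyl carbon C8, an amino group, and the carbon that links C6 to the rest of the chain. That link carbon carries a methyl group of its own and N4, a nitrogen with one hydrogen. N4 is bonded in turn to C9, the formyl carbon, which bears one hydrogen and a double bond to O10. Which bonds must change? At C6, C8-C6 breaks, O3-H3 breaks, and C6-O3 rises to a double bond. At C9, C9-C8 forms, O10-H3 forms, and C9-O10 drops to a single bond. And at the saddle point? Six of the seven named atoms form a ring there, and N4 lies outside it. What is new in the product? C9 now bears the methyl group C8 and the hydroxyl group O10-H3 as well as N4, and C6 is the carbonyl carbon of an amide.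

Both barriers count from the minimum at the reactant end of the path, at B3LYP-D3(BJ)/def2-SVP, with geometries and harmonic frequencies of that level, as an ideal gas at 298.15 K and 1 atm; in this class one molecule passes through the saddle point. Three terms lead from the electronic barrier to the free energy of activation: zero-point energy, thermal enthalpy, and minus the temperature times the entropy, each as a change. In electronic energy the barrier is 73.1 kcal/mol, in free energy 69.6 kcal/mol: this step's correction comes to -3.5 kcal/mol. 162 of this class's steps give a median correction of -2.6 kcal/mol; their middle four fifths span -4.0 kcal/mol to -1.5 kcal/mol; the step told here lies inside that range. To estimate a further step of this class, take 2.6 kcal/mol off its electronic barrier and expect to be within 1.4 kcal/mol, as for at least four in five counted steps. Here: 73.1 kcal/mol less 2.6 kcal/mol leaves 70.5 kcal/mol, against 69.6 kcal/mol computed: 0.9 kcal/mol apart, inside the margin.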